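How high is the barrier of this step, and what does that number become in each kind of energy? In `O=c1o[cH:7][cH:2][cH:4][cH:9]1.C/[CH:6]=[CH:1]\Cl>>C[C@@H:6]1[C@H:9]2C(=O)O[C@H:7]([CH:2]=[CH:4]2)[C@@H:1]1Cl`, C7 carries the ring oxygen, C9 is bonded to the carbonyl carbon of the lactone, C6 bears the methyl group and C1 bears the chlorine. Two bonds form: C9-C6 and C7-C1. C4-C2 rises to a double bond, and C6-C1, C7-C2 and C9-C4 drop to single bonds. The carbonyl carbon and the ring oxygen stay bonded to each other and form a bridge in the product.

The step drawn here, read from left to right, is a Diels-Alder reaction of a 2-pyrone with an alkene.

The forecaster reasoned that the diene lies in a conjugated ring and that giving up this delocalization would raise the barrier. It reasoned that the chlorine and the methyl group would activate the alkene weakly and would pair poorly with the electron-poor ring. One would expect energy to be released because two pi bonds become two sigma bonds. The forecaster expected that drive to be muted by the lost ring delocalization and by the cost of the new bicyclic framework.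

Throughout, unless the sentence names something else, read every energy as electronic energy at ωB97M-V/def2-TZVP on geometries from B3LYP-D3(BJ)/def2-SVP in the gas phase and every barrier as measured from the separated molecules. The calculation finds a barrier that comes to 21.9 kcal/mol above the separated molecules, in electronic energy at ωB97M-V/def2-TZVP//B3LYP-D3(BJ)/def2-SVP in the gas phase. The blind forecast of 27.0 kcal/mol for the barrier in electronic energy above the separated molecules at ωB97M-V/def2-TZVP//B3LYP-D3(BJ)/def2-SVP in the gas phase was 5.1 kcal/mol too high.

The next question is what the other kinds of energy make of the same saddle point. Zero-point energy comes first, with a barrier that comes to 23.5 kcal/mol above the separated molecules, in electronic energy with zero-point energy at ωB97M-V/def2-TZVP//B3LYP-D3(BJ)/def2-SVP in the gas phase. Enthalpy stands next, with a barrier that comes to 22.7 kcal/mol above the separated molecules, in enthalpy at ωB97M-V/def2-TZVP//B3LYP-D3(BJ)/def2-SVP in the gas phase. Free energy brings a barrier that comes to 37.1 kcal/mol above the separated molecules, in free energy (harmonic, 1 atm) at ωB97M-V/def2-TZVP//B3LYP-D3(BJ)/def2-SVP in the gas phase.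

The treatment of low modes after Grimme gives each vibration an entropy between that of a harmonic oscillator and that of a free rotor, closer to the rotor the softer the vibration, while zero-point energy and enthalpy stay harmonic. That treatment yields a barrier that comes to 37.3 kcal/mol above the separated molecules, in free energy (low modes after Grimme, 1 atm) at ωB97M-V/def2-TZVP//B3LYP-D3(BJ)/def2-SVP in the gas phase. Under the other standard state, the harmonic treatment gives a barrier that comes to 35.2 kcal/mol above the separated molecules, in free energy (harmonic, 1 M) at ωB97M-V/def2-TZVP//B3LYP-D3(BJ)/def2-SVP in the gas phase. With low modes after Grimme, that standard state gives a barrier that comes to 35.4 kcal/mol above the separated molecules, in free energy (low modes after Grimme, 1 M) at ωB97M-V/def2-TZVP//B3LYP-D3(BJ)/def2-SVP in the gas phase.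

Where the step leads is the remaining question. The step has a reaction energy that comes to -22.8 kcal/mol between the minima at the two ends of the path, in electronic energy at ωB97M-V/def2-TZVP//B3LYP-D3(BJ)/def2-SVP in the gas phase. The step also has a reaction energy that comes to -16.0 kcal/mol between the minima at the two ends of the path, in electronic energy at B3LYP-D3(BJ)/def2-SVP in the gas phase. The step further shows a reaction energy that comes to -28.8 kcal/mol between the separate, relaxed molecules of the two sides, in electronic energy at ωB97M-V/def2-TZVP//B3LYP-D3(BJ)/def2-SVP in the gas phase. The blind forecast of -22.0 kcal/mol for the reaction energy in electronic energy between the separate, relaxed molecules of the two sides at ωB97M-V/def2-TZVP//B3LYP-D3(BJ)/def2-SVP in the gas phase was 6.8 kcal/mol too high.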